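`[CH:3]#[N+:1][CH2-:6].FC(F)(F)C(F)(F)[CH:2]=[CH2:4]`

Two bonds have to be made, C3-C2 and C6-C4, and no drawn bond has to break in this reaction: `[CH:3]#[N+:1][CH2-:6].FC(F)(F)C(F)(F)[CH:2]=[CH2:4]>>FC(F)(F)C(F)(F)[C@H:2]1[CH:3]=[N:1][CH2:6][CH2:4]1`. C2-C4 drops to a single bond. I take the partners one at a time. In `[CH:3]#[N+:1][CH2-:6]` I see a chain of three heavy atoms. C3 carries one hydrogen and is triple-bonded to N1. N1 carries the formal plus charge. C6 is a methylene end with the formal minus charge. In `[CH2:4]=[CH:2]C(F)(F)C(F)(F)F` the double bond joins C2 and C4. C2 carries the pentafluoroethyl group and one hydrogen. C4 is a methylene end with two hydrogens.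

Now I match the ends. C3 and C6 are the two ends of the chain, and C2 and C4 are the two ends of the double bond. C3 goes to C2, and C6 goes to C4. No hydrogen moves in the drawing. The product `FC(F)(F)C(F)(F)[C@H:2]1[CH:3]=[N:1][CH2:6][CH2:4]1` holds a five-membered ring. In that ring C2 stands between C3 and C4, and it keeps the pentafluoroethyl group. N1 stands between C3 and C6, and it has lost its formal charge. C3 and N1 are joined by a double bond there. C2 is drawn as a stereocentre.

The step drawn here, read from left to right, is a 1,3-dipolar cycloaddition of a nitrile ylide to an alkene.

That settles the structures. Now I need numbers, and I fix the conventions for them. Unless the sentence names something else, read every energy as electronic energy at B3LYP-D3(BJ)/def2-SVP in the gas phase and every barrier as measured from the complex of the two partners. By bond order is meant the Wiberg bond order in the IAO basis.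

I fix on the distances C3-C2 and C6-C4. The point at 2% of the stretch of the path in which the bonds change has an electronic energy at B3LYP-D3(BJ)/def2-SVP in the gas phase of 1.8 kcal/mol above the complex of the two partners, with 2.81 Å for C3-C2 (bond order 0.06), 2.88 Å for C6-C4 (0.06).

How high is the climb from the complex? The calculation gives a barrier that comes to 4.4 kcal/mol above the complex of the two partners, in electronic energy at B3LYP-D3(BJ)/def2-SVP in the gas phase. Beside it stands a barrier that comes to 5.5 kcal/mol above the complex of the two partners, in electronic energy at ωB97M-V/def2-TZVP//B3LYP-D3(BJ)/def2-SVP in the gas phase. The path has a single stage.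

Where on the way does the transition state lie? The transition state is reached at 36% of the stretch of the path in which the bonds change.

How far have the bond changes come at that saddle? Judged by how far the bond changes have come at the transition state, 22% on average (under 40% early, over 60% late), the transition state is early; the per cent of the stretch says where it lies on the way, which is another measure.

I return to C3-C2 and C6-C4 there: the point at 36% of the stretch of the path in which the bonds change has an electronic energy at B3LYP-D3(BJ)/def2-SVP in the gas phase of 4.4 kcal/mol above the complex of the two partners, with 2.45 Å for C3-C2 (bond order 0.21), 2.48 Å for C6-C4 (0.24).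

From the point at 36% of that stretch the energy has 71.8 kcal/mol yet to fall to the minimum at the product end of the path. Computed for the whole step, there is a reaction energy of -67.4 kcal/mol between the minima at the two ends of the path, in electronic energy at B3LYP-D3(BJ)/def2-SVP in the gas phase.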